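`CO[C:1]([CH:7]=[CH2:2])=[CH2:3].O=[N+]([O-])[CH:5]=[CH2:4]`

Notes to self on a cycloaddition. The ring where everything happens at the saddle point is a ring of six reacting atoms: C1, C7, C2, C5, C4, C3. The whole step is `CO[C:1]([CH:7]=[CH2:2])=[CH2:3].O=[N+]([O-])[CH:5]=[CH2:4]>>CO[C:1]1=[CH:7][CH2:2][C@@H:5]([N+](=O)[O-])[CH2:4][CH2:3]1`. The diene is `[CH2:2]=[CH:7][C:1](=[CH2:3])OC`, with the methoxy group on C1. The other molecule is `[CH2:4]=[CH:5][N+](=O)[O-]`, with the nitro group on C5.

Reading the drawn structures: two bonds form. C2-C5 is a new bond, and C3-C4 is a new bond. C7-C1 rises to a double bond. C2-C7 drops to a single bond, C1-C3 drops to a single bond, and C5-C4 drops to a single bond. The product `CO[C:1]1=[CH:7][CH2:2][C@@H:5]([N+](=O)[O-])[CH2:4][CH2:3]1` has the nitro group on C5, next to C2. The transition state found is the exo one.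

The saddle point and the minima on both sides were optimised at B3LYP-D3(BJ)/def2-SVP; each other level is a single point on those geometries. Questions to keep open: how high is the barrier at the geometry's own level? What does each other level give for it? Which way, and by how much, does each one shift it?

Convention before any energy: unless something else is named, an energy here is an electronic energy at B3LYP-D3(BJ)/def2-SVP in the gas phase, and a barrier is counted from the separated molecules.

The barriers come as one line to memorise: on the geometries optimised at B3LYP-D3(BJ)/def2-SVP, the saddle point's and those of the minima on both sides, the barrier in electronic energy above the separated molecules in the gas phase comes to 7.7 kcal/mol at B3LYP-D3(BJ)/def2-SVP, 15.5 kcal/mol at B3LYP/def2-SVP, 5.8 kcal/mol at PBE0-D3(BJ)/def2-SVP, 15.6 kcal/mol at ωB97M-V/def2-TZVP, 11.8 kcal/mol at ωB97X-D/def2-SVP and 14.9 kcal/mol at ωB97X-D/def2-TZVP.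

Reaction energies, kept apart from the barriers. The geometry's own level yields a reaction energy of -51.3 kcal/mol in electronic energy between the separate, relaxed molecules of the two sides at B3LYP-D3(BJ)/def2-SVP in the gas phase. Leaving the dispersion term out, one finds a reaction energy of -44.7 kcal/mol in electronic energy between the separate, relaxed molecules of the two sides at B3LYP/def2-SVP//B3LYP-D3(BJ)/def2-SVP in the gas phase. Next in line is a reaction energy of -61.6 kcal/mol in electronic energy between the separate, relaxed molecules of the two sides at PBE0-D3(BJ)/def2-SVP//B3LYP-D3(BJ)/def2-SVP in the gas phase. Then there is a reaction energy of -58.8 kcal/mol in electronic energy between the separate, relaxed molecules of the two sides at ωB97X-D/def2-SVP//B3LYP-D3(BJ)/def2-SVP in the gas phase. With the other basis set the result is a reaction energy of -51.6 kcal/mol in electronic energy between the separate, relaxed molecules of the two sides at ωB97X-D/def2-TZVP//B3LYP-D3(BJ)/def2-SVP in the gas phase. The remaining level has a reaction energy of -51.5 kcal/mol in electronic energy between the separate, relaxed molecules of the two sides at ωB97M-V/def2-TZVP//B3LYP-D3(BJ)/def2-SVP in the gas phase.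

Now the shifts in the barrier, same order of levels. On the dispersion term: at B3LYP-D3(BJ)/def2-SVP, in electronic energy, the D3(BJ) dispersion term lowers the barrier, counted from the separated molecules, by 7.8 kcal/mol. Set against B3LYP-D3(BJ)/def2-SVP, PBE0-D3(BJ)/def2-SVP//B3LYP-D3(BJ)/def2-SVP lowers the barrier, counted from the separated molecules, by 1.9 kcal/mol, both in electronic energy in the gas phase. Set against B3LYP-D3(BJ)/def2-SVP, ωB97X-D/def2-SVP//B3LYP-D3(BJ)/def2-SVP raises the barrier, counted from the separated molecules, by 4.2 kcal/mol, both in electronic energy in the gas phase. Set against B3LYP-D3(BJ)/def2-SVP, ωB97X-D/def2-TZVP//B3LYP-D3(BJ)/def2-SVP raises the barrier, counted from the separated molecules, by 7.3 kcal/mol, both in electronic energy in the gas phase. Set against B3LYP-D3(BJ)/def2-SVP, ωB97M-V/def2-TZVP//B3LYP-D3(BJ)/def2-SVP raises the barrier, counted from the separated molecules, by 8.0 kcal/mol, both in electronic energy in the gas phase.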